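`O=[C:7]1[N:1]=[C:4](O)N[CH2:5]1`

Four atoms carry all the change: C4, N1, C7 and C5. At the saddle point they form a ring of four reacting atoms. I start from the reactant, `O=[C:7]1[N:1]=[C:4](O)N[CH2:5]1`. It is a five-membered ring. C7 is a carbonyl carbon, bonded to N1 on one side and to the methylene carbon C5 on the other. N1 is doubly bonded to C4, which bears the hydroxyl group and the ring nitrogen with its hydrogen. That nitrogen is also bonded to C5.

Now the product, `O=[C:7]=[N:1][C@:4]1(O)N[CH2:5]1`. C5-C7 breaks. C5-C4 forms. C5, C4 and the unlabelled nitrogen are now joined to one another, so a three-membered ring has closed. C4-N1 drops to a single bond. C7-N1 rises to a double bond. C7 keeps its oxygen, so an isocyanate group now hangs from C4. The methylene carbon has moved from C7 to C4. That is the step.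

The saddle point and the minima on both sides were optimised at B3LYP-D3(BJ)/def2-SVP. The other levels are single points on those geometries. Before any energy I fix the convention: barriers are counted from the minimum at the reactant end of the path; unless something else is named they are given in electronic energy, in the gas phase, at B3LYP-D3(BJ)/def2-SVP.

What is open? How high is the barrier of this step? By how much does the number differ when I go to each of the other two levels?

The shifts come before the barriers. I take the levels one by one. Set against B3LYP-D3(BJ)/def2-SVP, M06-2X/def2-TZVP//B3LYP-D3(BJ)/def2-SVP moves the barrier, counted from the minimum at the reactant end of the path, by 0.2 kcal/mol, which counts as about the same, both in electronic energy in the gas phase. Then the next level. Set against B3LYP-D3(BJ)/def2-SVP, ωB97M-V/def2-TZVP//B3LYP-D3(BJ)/def2-SVP moves the barrier, counted from the minimum at the reactant end of the path, by 0.1 kcal/mol, which counts as about the same, both in electronic energy in the gas phase.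

Now the barriers themselves, same order of levels. In the calculation, the barrier in electronic energy above the minimum at the reactant end of the path in the gas phase, always with the saddle point and the minima on both sides as optimised at B3LYP-D3(BJ)/def2-SVP, comes to 79.7 kcal/mol at B3LYP-D3(BJ)/def2-SVP, 79.5 kcal/mol at M06-2X/def2-TZVP and 79.8 kcal/mol at ωB97M-V/def2-TZVP.

The reaction energies remain. How do the two minima at the ends of the path stand to each other? For the geometry's own level the calculation finds a reaction energy of 38.2 kcal/mol in electronic energy between the minima at the two ends of the path at B3LYP-D3(BJ)/def2-SVP in the gas phase. The second level in my order yields a reaction energy of 34.8 kcal/mol in electronic energy between the minima at the two ends of the path at M06-2X/def2-TZVP//B3LYP-D3(BJ)/def2-SVP in the gas phase. The third level comes out with a reaction energy of 37.8 kcal/mol in electronic energy between the minima at the two ends of the path at ωB97M-V/def2-TZVP//B3LYP-D3(BJ)/def2-SVP in the gas phase.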